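`CO[C:9]1=[CH:2][C@H:5]2[O:7][C:11](=O)[C@@H:1]1[C:4](SC)=[C:10]2C>>CO[c:9]1[cH:2][cH:5][c:10](C)[c:4](SC)[cH:1]1.O=[C:11]=[O:7]`

`CO[C:9]1=[CH:2][C@H:5]2[O:7][C:11](=O)[C@@H:1]1[C:4](OC)=[C:10]2C>>CO[c:9]1[cH:2][cH:5][c:10](C)[c:4](OC)[cH:1]1.O=[C:11]=[O:7]`

As drawn, from left to right, either reaction is a retro-Diels-Alder loss of carbon dioxide from the bicyclic adduct of a 2-pyrone and an alkyne.

The single change between the two structures is the group on C4: the methylthio member bears a methylthio group there, the methoxy member a methoxy group. Each reactant is built on a ring of the carbon atoms C1, C9, C2, C5, C10 and C4, with C1 and C5 as bridgeheads. A lactone bridge links these two through C11 and O7, and C11 also carries a carbonyl oxygen. The ring holds two carbon-carbon double bonds, C9-C2 and C4-C10; C9 bears a methoxy group in both members, and C10 a methyl group. Two bonds break, C1-C11 and C5-O7, and no new bond forms between separate atoms. C1-C9, C1-C4, C2-C5 and C5-C10 gain double-bond character as the ring becomes a benzene ring, and O7-C11 rises to a double bond. The varied group stands on neither breaking bond: C4 is bonded directly to C1, one end of C1-C11. The products of either member are carbon dioxide, made up of C11, O7 and the carbonyl oxygen, and a benzene ring carrying the methoxy group on C9, the methyl group on C10 and the varied group on C4.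

Both media use one set of geometries, optimised in the gas phase; every barrier below is an electronic energy at B3LYP-D3(BJ)/def2-SVP; for either member a barrier is the height above the reactant at its lowest located minimum; which barrier is the lower is said only for gaps over 1.0 kcal/mol. In the gas phase the calculation gives 12.1 kcal/mol for the methylthio member and 9.8 kcal/mol for the methoxy member; between the two lies a gap of 2.3 kcal/mol, the methoxy member being the lower. In a conductor-like polarizable continuum model of toluene one finds a barrier of 11.2 kcal/mol for the methylthio member and of 8.7 kcal/mol for the methoxy member, a gap of 2.5 kcal/mol with the methoxy member as the lower. Going from the gas phase to the conductor-like model of toluene, the barrier of the methylthio member moves by -0.9 kcal/mol, that of the methoxy member by -1.1 kcal/mol; the methoxy member's barrier less the methylthio member's makes a gap of -2.3 kcal/mol before the change and of -2.5 kcal/mol after, a move of 0.2 kcal/mol. Among 329 counted pairs that 247 reactions of the class form, the median size of a barrier's move is 0.5 kcal/mol, that of a gap's move 0.2 kcal/mol; 0.4 kcal/mol or less is the move of eight gaps in ten; 129 of the pairs have a gap that is called in the gas phase: in the conductor-like model of toluene the order is kept in 115 of these, turned round in none and too close to call in 14; this pair is one of those counted. If a further pair of this class is in question, the estimate of the gap in the conductor-like model of toluene is the gap in the gas phase, to within 0.4 kcal/mol in eight cases of ten; against a gap's 0.2 kcal/mol, a barrier's own median move is 0.5 kcal/mol: twice as much or more; how true the continuum model is lies outside these numbers. This pair's gap moves by 0.2 kcal/mol, within the allowance of 0.4 kcal/mol; the order of the two holds, with the methoxy member the lower in the gas phase as in the conductor-like model of toluene.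

How often such an estimate holds was counted on some computed cases of the class; for further cases it may hold less often.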